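`C[C:6]#[N+:3][N-:7]/[C:9](C)=[N:2]/C#N`

Start with what sits at the two ends of the open chain. C6 carries a methyl group and is triple-bonded to N3, which bears the formal plus charge. The neighbouring N7 bears the formal minus charge and is joined to C9. C9 carries the second methyl group and a double bond to N2, and N2 carries the cyano group. The drawing of the step is `C[C:6]#[N+:3][N-:7]/[C:9](C)=[N:2]/C#N>>C[c:6]1[n:3][n:7][c:9](C)[n:2]1C#N`. One bond forms, C6-N2, and it joins the carbon at one end of the chain to the nitrogen that holds the cyano group. The product in the drawing has a five-membered ring with three ring nitrogens and two ring carbons, each ring carbon with a methyl group, and the cyano group sits on a ring nitrogen.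

The step drawn here, read from left to right, is a ring closure of an N-imidoyl nitrile imine to a 4H-1,2,4-triazole.

How high is the saddle point on the way to that ring? And when one saddle point can be quoted as several numbers, what does each of them come to? Unless something else is named, barriers are counted from the minimum at the reactant end of the path and given in electronic energy, in the gas phase, at ωB97M-V/def2-TZVP//B3LYP-D3(BJ)/def2-SVP. On that footing, the calculation finds a 5.0 kcal/mol barrier in electronic energy above the minimum at the reactant end of the path at ωB97M-V/def2-TZVP//B3LYP-D3(BJ)/def2-SVP in the gas phase.

What happens once zero-point energy enters the count? The same saddle point then carries a 4.4 kcal/mol barrier in electronic energy with zero-point energy above the minimum at the reactant end of the path at ωB97M-V/def2-TZVP//B3LYP-D3(BJ)/def2-SVP in the gas phase. Going from electronic energy to electronic energy with zero-point energy at B3LYP-D3(BJ)/def2-SVP in the gas phase moves the barrier, counted from the minimum at the reactant end of the path, by 0.6 kcal/mol: the two values count as about the same.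

Enthalpy is the next kind of energy to ask about. Here the saddle point has a 3.9 kcal/mol barrier in enthalpy above the minimum at the reactant end of the path at ωB97M-V/def2-TZVP//B3LYP-D3(BJ)/def2-SVP in the gas phase. Going from electronic energy to enthalpy at B3LYP-D3(BJ)/def2-SVP in the gas phase lowers the barrier, counted from the minimum at the reactant end of the path, by 1.1 kcal/mol.

And the free energy? With all modes treated as harmonic, the calculation arrives at a 4.6 kcal/mol barrier in free energy (harmonic, 1 atm) above the minimum at the reactant end of the path at ωB97M-V/def2-TZVP//B3LYP-D3(BJ)/def2-SVP in the gas phase. Going from electronic energy to free energy (harmonic, 1 atm) at B3LYP-D3(BJ)/def2-SVP in the gas phase moves the barrier, counted from the minimum at the reactant end of the path, by 0.4 kcal/mol: the two values count as about the same. The low modes can be handled another way, and that treatment brings a 4.7 kcal/mol barrier in free energy (low modes after Grimme, 1 atm) above the minimum at the reactant end of the path at ωB97M-V/def2-TZVP//B3LYP-D3(BJ)/def2-SVP in the gas phase.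

One choice remains on this list. The standard state of a free energy for a dissolved species is the agreed concentration at which every species is counted. With that choice made, the harmonic treatment comes to a 4.6 kcal/mol barrier in free energy (harmonic, 1 M) above the minimum at the reactant end of the path at ωB97M-V/def2-TZVP//B3LYP-D3(BJ)/def2-SVP in the gas phase. The low-mode treatment comes to a 4.7 kcal/mol barrier in free energy (low modes after Grimme, 1 M) above the minimum at the reactant end of the path at ωB97M-V/def2-TZVP//B3LYP-D3(BJ)/def2-SVP in the gas phase.

Where does the step lead?

The step shows a -36.8 kcal/mol reaction energy in electronic energy between the minima at the two ends of the path at B3LYP-D3(BJ)/def2-SVP in the gas phase.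

It also shows a -43.3 kcal/mol reaction energy in electronic energy between the minima at the two ends of the path at ωB97M-V/def2-TZVP//B3LYP-D3(BJ)/def2-SVP in the gas phase.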